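Five atoms make up the ring in which the bonds change, and the drawn reaction labels them: `CC[C:9](C(=O)OC)=[N+:2]=[N-:6].C1[CH:5]=[CH:7]1>>CC[C@:9]1(C(=O)OC)[N:2]=[N:6][C@@H:7]2C[C@H:5]12`. Three come from the diazo compound, the chain C9, N2, N6, and two come from the cyclopropene, C5 and C7. The diazo compound is a methyl ester: C9 carries an ethyl group and the ester group and is double-bonded to N2, the nitrogen with the plus charge, while the end nitrogen N6 carries the minus charge. The cyclopropene is a three-membered carbon ring with one methylene carbon and a double bond between C5 and C7, each of which holds one hydrogen. C9-C5 forms at one end of the chain and N6-C7 forms at the other, in the same step. C9-N2 drops to a single bond, and C5-C7 drops to a single bond. The product has a new five-membered ring with two neighbouring nitrogens in it, and the formal charges are gone. C9 now has four single bonds, and C5 and C7 are saturated carbons that belong to both rings.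

For this reaction's class there is a card (the numbers of one class's reactions, counted together), made from 39 reactions that we computed ourselves; as drawn, each is a 1,3-dipolar cycloaddition of a diazo compound to an alkene; they all pair a diazo compound with an (E)-1,2-disubstituted alkene, a (Z)-1,2-disubstituted or trisubstituted alkene, a cyclopropene, or a doubly activated cyclic alkene; in all they have 9 to 12 non-hydrogen atoms. A barrier counts from the separated molecules; all energies are electronic, at ωB97M-V/def2-TZVP//B3LYP-D3(BJ)/def2-SVP in the gas phase. Eight of ten barriers of the card lie between 6.7 kcal/mol and 15.2 kcal/mol; the median is 10.6 kcal/mol. With each member left out in turn, the median of the others misses its barrier by 2.9 kcal/mol on the mean and comes within two kcal/mol for 38% of them. For this reaction, left out of the count, the card says 10.9 kcal/mol. The calculation on this reaction itself puts the barrier at 10.5 kcal/mol. Of the card's barriers eight in ten fill a range, and this one lies inside it. The estimate is 0.4 kcal/mol too high; this miss is smaller than the card's mean error, 2.9 kcal/mol. At the saddle point, for C9-C5 eight of ten of the card's reactions have 2.13 Å to 2.32 Å, the card estimates 2.21 Å, and the calculation gives 2.29 Å; for N6-C7 eight of ten of the card's reactions have 2.16 Å to 2.43 Å, the card estimates 2.30 Å, and the calculation gives 2.30 Å.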